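`CC(C)(C)/[C:1](=[CH:6]/[O:5][C:8](C)=O)[C:7](C)=[O:2]`

What stays the same in both reactions is the skeleton we draw on the board: C1 is double-bonded to C6, C6 bears O5, O5 carries the acetyl carbon C8, and C1 is also bonded to C7, the ketone carbon with its oxygen O2. Written out, the tert-butyl member is `CC(C)(C)/[C:1](=[CH:6]/[O:5][C:8](C)=O)[C:7](C)=[O:2]>>CC(C)(C)/[C:1]([CH:6]=[O:5])=[C:7](\C)[O:2][C:8](C)=O` and the cyanomethyl member is `C[C:8](=O)[O:5]/[CH:6]=[C:1](/CC#N)[C:7](C)=[O:2]>>C[C:8](=O)[O:2]/[C:7](C)=[C:1](/CC#N)[CH:6]=[O:5]`. In both reactions the acetyl group moves between the two oxygens: O2-C8 forms and O5-C8 breaks. In the same step, C1-C7 and C6-O5 rise to double bonds, while C1-C6 and O2-C7 drop to single bonds.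

What we change is the group on C1, tert-butyl in one member and cyanomethyl in the other. C1 holds neither of the bonds that form or break, and it stands two bonds from O5 and two bonds from O2. What does this swap do to the barrier? How long are the two bonds at C8 at the transition state? Where does each reaction end?

We begin with the energy, and with how we count it: barriers are counted from the reactant at its lowest located minimum; unless something else is named they are given in electronic energy, in the gas phase, at ωB97M-V/def2-TZVP//B3LYP-D3(BJ)/def2-SVP. For the barrier, the calculation finds that going from the cyanomethyl member to the tert-butyl member raises the barrier in electronic energy above the reactant at its lowest located minimum at ωB97M-V/def2-TZVP//B3LYP-D3(BJ)/def2-SVP in the gas phase by 1.9 kcal/mol, from 20.0 kcal/mol to 21.9 kcal/mol.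

Now the transition states, and a word on terms before we ask how far each bond has come: by bond order is meant the Wiberg bond order in the IAO basis, by charge the IAO charge, at B3LYP-D3(BJ)/def2-SVP. Take the new bond: O2-C8 at the transition state of the cyanomethyl member, 1.76 Å, is longer than that bond at the transition state of the tert-butyl member, 1.69 Å. Then the bond to O5: O5-C8 at the transition state of the tert-butyl member, 1.72 Å, is shorter than that bond at the transition state of the cyanomethyl member, 1.78 Å.

How do the two bonds stand within each member? For the tert-butyl case, at the transition state of the tert-butyl member, O5-C8 and O2-C8 are about equally far along. For the cyanomethyl case, O2-C8 at the transition state of the cyanomethyl member, 1.76 Å, and O5-C8, 1.78 Å, are about the same. Along the path as a whole, the transition state is central in both members. What of the three atoms that exchange bonds? On their charges, the two members are about the same in the charge on O2, the charge on O5 and the charge on C8, all at the transition state.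

We turn to the far end of the path, the two products. In the computed energies, the reaction energy in electronic energy between the separate, relaxed molecules of the two sides at ωB97M-V/def2-TZVP//B3LYP-D3(BJ)/def2-SVP in the gas phase for the cyanomethyl member, 3.8 kcal/mol, is lower than that for the tert-butyl member, 8.3 kcal/mol. Back to the barriers once again, now from the level of the geometries: the barrier in electronic energy above the reactant at its lowest located minimum at B3LYP-D3(BJ)/def2-SVP in the gas phase for the tert-butyl member, 20.0 kcal/mol, is higher than that for the cyanomethyl member, 18.0 kcal/mol.

Does the O2-C8 distance at the transition state go along with the barrier here?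

In this pair the lower barrier in electronic energy above the reactant at its lowest located minimum at ωB97M-V/def2-TZVP//B3LYP-D3(BJ)/def2-SVP in the gas phase goes with the longer O2-C8 distance at the transition state.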